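`c1ccc([C:1]([CH2:7][O:5][CH:8]=[CH2:9])=[CH2:6])nc1`

A pyridyl group sits on C1 of the ether `c1ccc([C:1]([CH2:7][O:5][CH:8]=[CH2:9])=[CH2:6])nc1`, joined through the ring carbon that neighbours the ring nitrogen. Of the six atoms that react, C1 is the one that carries a substituent; the others bear hydrogen or, in the case of O5, nothing beyond the chain itself. C1 holds two further partners: C6, a terminal methylene carbon joined to it by a double bond, and C7, a methylene carbon joined to it by a single bond. C7 is bonded to the ether oxygen O5. On the other side of O5 stands C8, which carries one hydrogen and is doubly bonded to the terminal methylene carbon C9. The chain C6, C1, C7, O5, C8, C9 thus has a double bond at each end, with C7 and O5 between them. In the rearrangement the two ends of this chain meet: C9-C6 forms, and the reacting atoms make up a ring of six atoms with a chair shape at the transition state. In the same step O5-C7 breaks, C8-O5 rises to a double bond, C7-C1 rises to a double bond, C9-C8 drops to a single bond and C1-C6 drops to a single bond. The product `c1ccc([C:1](=[CH2:7])[CH2:6][CH2:9][CH:8]=[O:5])nc1` is an isomer of the ether. O5 ends up as the oxygen of an aldehyde group, with C8 as its carbon, still carrying its one hydrogen. C9 and C6 are now two methylene carbons in a chain that links the aldehyde carbon to C1. C1 holds C7 as a terminal methylene carbon through a double bond. The pyridine ring stays as drawn in both structures, and C1 remains bonded to it.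

A card of this reaction's class is counted over 55 reactions that we have computed ourselves, each with a path that joins its two ends; each is, as drawn, a Claisen-type [3,3]-sigmatropic rearrangement of an allyl vinyl or allyl aryl ether, sulfide or amine; all of them are computed here along the path that passes through a chair-shaped saddle point, and start from a 5-substituted allyl vinyl ether. The level is ωB97M-V/def2-TZVP//B3LYP-D3(BJ)/def2-SVP in the gas phase, the energies are electronic, and a barrier counts from the minimum at the reactant end of the path. Eight of ten barriers of the card lie between 26.8 kcal/mol and 32.8 kcal/mol; the median is 30.3 kcal/mol. The card's test on itself: each member is left out in turn and given the median of the others; the mean absolute error is 1.9 kcal/mol, and 62% of the estimates lie within two kcal/mol. For this reaction the estimate, the median of the other members, is 30.4 kcal/mol. The calculation gives a barrier of 29.3 kcal/mol. This barrier lies inside the span in which eight of ten of the card's barriers lie. The estimate is 1.1 kcal/mol too high; this miss is smaller than the card's mean error, 1.9 kcal/mol. At the saddle point, C9-C6: between 2.24 Å and 2.38 Å in eight of ten of the card's reactions, 2.33 Å by the card's estimate, 2.26 Å in the calculation; O5-C7: between 1.82 Å and 1.93 Å in eight of ten of the card's reactions, 1.90 Å by the card's estimate, 1.83 Å in the calculation. The saddle point is central, judged by how far the bond changes have come.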